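`CC(C)[C:1](C)=[C:5]=O.C1CC1[CH:4]=[O:6]>>CC(C)[C@@:1]1(C)[C:5](=O)[O:6][C@@H:4]1C1CC1`

`CC(C)[C:1](C)=[C:5]=O.C[CH:4]=[O:6]>>CC(C)[C@@:1]1(C)[C:5](=O)[O:6][C@@H:4]1C`

Taken from left to right as drawn, the one reaction is a [2+2] cycloaddition of a ketene with a carbonyl compound to a beta-lactone and so is the other.

Single change between the two drawings: C4 carries a cyclopropyl ring in the cyclopropyl member and a methyl group in the methyl member. Left-hand side of each reaction: two separate molecules. One is the same ketene in both members, with C1 bearing a methyl and an isopropyl group and doubly bonded to C5, which is doubly bonded to its oxygen. The other is an aldehyde, with C4 carrying one hydrogen and doubly bonded to O6: cyclopropanecarbaldehyde in the cyclopropyl member, acetaldehyde in the methyl member. Right-hand side of each: one molecule, a beta-lactone, whose four-membered ring runs C1, C5, O6, C4. The bond changes are identical in both members. C1-C4 and C5-O6 are new bonds, absent on the left. C1-C5 drops to a single bond, and so does C4-O6. Note for later: the changed group sits directly on C4, an atom whose bonds change, on both sides. On the left C4 is the aldehyde carbon; on the right it is a ring carbon, bonded to both C1 and O6.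

What is compared throughout is the electronic reaction energy at B3LYP-D3(BJ)/def2-SVP; lower means more negative or less positive, and a lower member is named only where the two differ by more than 1.0 kcal/mol; both reaction energies are defined alike: the difference between the separate, relaxed molecules of the two sides, with the left-hand side subtracted; the four numbers rest on the structures optimised in the gas phase.

In the gas phase the cyclopropyl member shows a reaction energy of -32.3 kcal/mol, the methyl member one of -34.8 kcal/mol; the methyl member's reaction energy is the lower of the two, by 2.5 kcal/mol.

In a conductor-like polarizable continuum model of acetonitrile the reaction energy of the cyclopropyl member is -32.2 kcal/mol and that of the methyl member -35.1 kcal/mol; the difference comes to 2.9 kcal/mol, and the lower value belongs to the methyl member.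

Subtracting the cyclopropyl member's reaction energy from the methyl member's gives the energy of a formal exchange: the methyl member's reaction forwards, the cyclopropyl member's backwards.

The step from the gas phase to the conductor-like model of acetonitrile changes the reaction energy of the cyclopropyl member by +0.1 kcal/mol and that of the methyl member by -0.3 kcal/mol; with its sign, the difference is -2.5 kcal/mol before and -2.9 kcal/mol after the change, 0.4 kcal/mol apart.

For 461 pairs from 357 reactions of the class, a pair's difference changes by a median of 0.3 kcal/mol, against 0.5 kcal/mol for a reaction energy alone, both as sizes; in eight pairs out of ten the change is 0.8 kcal/mol or less; of 393 pairs with a lower member in the gas phase, that member is still the lower in the conductor-like model of acetonitrile in 383, the other one in none, and the call is too close in 10; that count includes this pair.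

If the pair is a new one of this class, the difference in the gas phase is kept as the estimate in the conductor-like model of acetonitrile, with 0.8 kcal/mol either way covering eight cases out of ten; the ranking is kept in 383 of 393 ranked pairs; for a single reaction energy the median shift is 0.5 kcal/mol, above the difference's 0.3 kcal/mol yet under two times that; the counts compare one setting with the other and give no verdict on the continuum model.

The rule, applied to this pair, misses by 0.4 kcal/mol, within the 0.8 kcal/mol allowed; and the methyl member keeps the lower reaction energy from the gas phase to the conductor-like model of acetonitrile.

How often such an estimate holds was counted on some computed cases of the class; for further cases it may hold less often.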